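Four labelled atoms carry the change in `COC(OC)/C(C)=[C:4]1\[CH2:6][C:8](=O)[O:3]1>>COC(OC)C(C)=[C:4]=[O:3].O=[C:8]=[CH2:6]`, and the groups on them can be read from the drawing. As drawn, from left to right, this step is a [2+2] cycloreversion of a 4-alkylidene beta-lactone to two ketenes.

What sits on these atoms? C6 is a methylene carbon, with two hydrogens and no other substituent. C8 is a carbonyl carbon, double-bonded to an oxygen that has no label. O3 is an ether-type oxygen, bonded to C8 and to C4. C4 has a double bond to an unlabelled carbon, and that carbon bears a methyl group and a dimethoxymethyl group. The dimethoxymethyl group is thus one atom removed from the alkene carbon, and its two methoxy groups share a single carbon with one hydrogen.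

How are the atoms linked? The reactant holds one four-membered ring, with the alkene and the carbonyl group both outside it. Its atoms, in order round the ring, are C4, C6, C8 and O3, with O3 bonded back to C4.

Which bonds are lost? Two ring bonds that share no atom are cut. C6-C4 breaks. C8-O3 breaks. The one molecule is thereby split into two fragments, and no hydrogen changes its atom.

What do the other two ring bonds become? C6-C8 rises to a double bond. O3-C4 rises to a double bond. In `COC(OC)C(C)=[C:4]=[O:3]`, C4 now bears two double bonds, one to O3 and one to the carbon with the methyl and dimethoxymethyl groups. In `[CH2:6]=[C:8]=O`, C8 bears two double bonds, one to C6 and one to the unlabelled oxygen, and C6 is a terminal methylene end.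

In this class one molecule passes through the saddle point; level, geometries and harmonic frequencies: B3LYP-D3(BJ)/def2-SVP, gas phase; both barriers count from the reactant at its lowest located minimum. Added here is the change in zero-point energy, the energy that a molecule's vibrations keep even at absolute zero. The barrier goes from 45.2 kcal/mol in electronic energy to 42.5 kcal/mol with zero-point energy: by -2.7 kcal/mol. In the 55 reactions counted for this class the median correction is -2.8 kcal/mol, four in five from -3.1 kcal/mol to -2.6 kcal/mol. A margin of 0.3 kcal/mol around the electronic barrier less 2.8 kcal/mol took in at least four in five of these reactions: keep it for a further reaction. For this reaction the median correction gives 42.4 kcal/mol, the computed barrier 42.5 kcal/mol: a gap of 0.1 kcal/mol, inside the margin.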